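Look first, all of you, at what sits on the reacting atoms. The ring of `COC(=O)[c:2]1[cH:5][cH:9]o[cH:1]1` has its oxygen flanked by C1 and C9, and the ester group stands on C2, right next to C1. In `[O:8]=[CH:6]CF` the carbonyl carbon C6 carries the fluoromethyl group, and O8 is the carbonyl oxygen. Now write the step out: `COC(=O)[c:2]1[cH:5][cH:9]o[cH:1]1.FC[CH:6]=[O:8]>>COC(=O)[C:2]1=[CH:5][C@@H:9]2O[C@H:1]1[O:8][C@@H:6]2CF`. The step drawn here, read from left to right, is a hetero-Diels-Alder reaction of a diene with a heterodienophile.

What has to change? You can read it off the drawing: C9-C6 forms and C1-O8 forms. C5-C2 rises to a double bond, and C6-O8 drops to a single bond. C9-C5 drops to a single bond, and so does C2-C1. The transition state is endo, with the reacting atoms in a ring of six atoms.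

How high should this climb be? The forecaster reasoned that the furan ring would have to give up its stabilisation. It thought an aldehyde a reluctant partner with a strong carbonyl pi bond. It reasoned that the ester group would make the diene less reactive toward an electron-poor carbonyl. And the end of the path? The forecaster argued that a carbonyl pi bond, being stronger than an alkene pi bond, would cost exothermicity. It expected conjugation with the ester group and the new carbon-oxygen sigma bond to offset part of that cost. The adduct should then lie below the separated molecules.

Now turn to the calculation. What follows is electronic energy at ωB97M-V/def2-TZVP on geometries from B3LYP-D3(BJ)/def2-SVP in the gas phase, with each barrier counted from the separated molecules, wherever nothing else is named. How high is the saddle point? The calculation arrives at a barrier that comes to 21.4 kcal/mol in electronic energy above the separated molecules at ωB97M-V/def2-TZVP//B3LYP-D3(BJ)/def2-SVP in the gas phase. As for the height of that climb, the blind forecast of 31.0 kcal/mol for the barrier in electronic energy above the separated molecules at ωB97M-V/def2-TZVP//B3LYP-D3(BJ)/def2-SVP in the gas phase proved 9.6 kcal/mol too high.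

What happens if you keep the geometries and change the method? Here you have them side by side: on the geometries optimised at B3LYP-D3(BJ)/def2-SVP, the saddle point's and those of the minima on both sides, the barrier in electronic energy above the separated molecules in the gas phase comes to 19.6 kcal/mol at B3LYP-D3(BJ)/def2-SVP, 24.7 kcal/mol at B3LYP/6-31G(d), 18.2 kcal/mol at B3LYP-D3(BJ)/6-31G(d), 21.1 kcal/mol at M06-2X/6-311+G(d,p) and 21.4 kcal/mol at ωB97M-V/def2-TZVP. Now measure them against the method of the geometries. With B3LYP-D3(BJ)/def2-SVP as the reference, B3LYP/6-31G(d)//B3LYP-D3(BJ)/def2-SVP gives a barrier, counted from the separated molecules, that is 5.1 kcal/mol higher, in electronic energy in the gas phase. Next, with B3LYP-D3(BJ)/def2-SVP as the reference, B3LYP-D3(BJ)/6-31G(d)//B3LYP-D3(BJ)/def2-SVP gives a barrier, counted from the separated molecules, that is 1.4 kcal/mol lower, in electronic energy in the gas phase. Finally, with B3LYP-D3(BJ)/def2-SVP as the reference, M06-2X/6-311+G(d,p)//B3LYP-D3(BJ)/def2-SVP gives a barrier, counted from the separated molecules, that is 1.5 kcal/mol higher, in electronic energy in the gas phase.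

Where does the step lead? The path has a 6.1 kcal/mol reaction energy in electronic energy between the minima at the two ends of the path at ωB97M-V/def2-TZVP//B3LYP-D3(BJ)/def2-SVP in the gas phase. The method of the geometries gives a 12.4 kcal/mol reaction energy in electronic energy between the minima at the two ends of the path at B3LYP-D3(BJ)/def2-SVP in the gas phase. The separate molecules show a 0.2 kcal/mol reaction energy in electronic energy between the separate, relaxed molecules of the two sides at ωB97M-V/def2-TZVP//B3LYP-D3(BJ)/def2-SVP in the gas phase. The blind forecast of -4.0 kcal/mol for the reaction energy in electronic energy between the separate, relaxed molecules of the two sides at ωB97M-V/def2-TZVP//B3LYP-D3(BJ)/def2-SVP in the gas phase proved 4.2 kcal/mol too low.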